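With only the structures to go on, the first look goes to the sulfur in the ring: `C[C:6]1(C)[CH:7]=[CH:5][CH:1]=[C:9](Cl)[S:3]1>>C[C:6](C)=[CH:7]/[CH:5]=[CH:1]\[C:9](Cl)=[S:3]`. The forecaster reasoned that a bond from sulfur to a carbon carrying two methyl groups should be long, weak and cheap to stretch. The step drawn here, read from left to right, is a six-electron ring opening of a 2H-thiopyran, in which the bond from sulfur to the saturated ring carbon breaks, to an open-chain thiocarbonyl compound with a cis middle double bond.

The drawing itself is easy to read. The ring on the left has six atoms, one of them sulfur. C6 carries the two methyl groups, C9 carries the chlorine, and S3 lies between them in the ring. S3-C6 breaks. S3-C9, C6-C7 and C5-C1 each rise to a double bond, while C7-C5 and C1-C9 drop to single bonds. What comes out is an open chain with a thiocarbonyl group at the chlorine end and a double bond to the carbon with the two methyl groups at the other end.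

The forecaster expected the two methyl groups to help the new double bond at C6. The forecaster argued that the thiocarbonyl group should be a poor place for the electrons of the lost bond. It reasoned that the open chain should therefore lie somewhat uphill from the ring. The forecaster judged that the barrier should come from weighing the weak bond against that mildly uphill reorganisation. The forecaster pictured S3-C6 clearly stretched from its resting length at the transition state. It reasoned that a moderately uphill step should have a central transition state.

A length, a position on the path and a height now wait for the calculation. Anyone planning to make the open chain wants to see the ring bond first. The optimised structures have S3-C6 at 1.87 Å at the reactant end of the path and S3-C6 at 2.57 Å at the transition state. The forecast of 2.35 Å for S3-C6 came out 0.22 Å too short.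

The rest of the ring comes next. By bond order is meant the Wiberg bond order in the IAO basis, by charge the IAO charge, at B3LYP-D3(BJ)/def2-SVP. The saddle point shows S3-C6 with a bond order of 0.32 at the transition state. The bonds drawn double in the open chain show S3-C9 with a bond order of 1.48, C6-C7 with a bond order of 1.40 and C5-C1 with a bond order of 1.40. The bonds drawn double in the ring show C7-C5 with a bond order of 1.41 and C1-C9 with a bond order of 1.38. S3-C6 stands at 68% of its change in bond order. The blind forecast that the transition state would be central does not hold: the transition state is late.

The two atoms of the breaking bond can be followed by their charges. In the calculation S3 carries a charge of 0.17 e on S3 at the reactant end of the path, then a charge of -0.05 e on S3 at the transition state. Its partner C6 carries a charge of -0.01 e on C6 at the reactant end of the path, then a charge of 0.14 e on C6 at the transition state.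

That leaves the energy, which is what decides how a chemist treats this compound. The path has a single stage. Unless something else is named, barriers are counted from the minimum at the reactant end of the path and given in enthalpy, in the gas phase, at ωB97M-V/def2-TZVP//B3LYP-D3(BJ)/def2-SVP. Opening the ring comes with a reaction energy of 18.8 kcal/mol at ωB97M-V/def2-TZVP//B3LYP-D3(BJ)/def2-SVP in the gas phase, in enthalpy, between the minima at the two ends of the path.

Anyone choosing a solvent asks next what the medium does. Going from the gas phase to the SMD (solvation model based on density) continuum model of acetonitrile at B3LYP-D3(BJ)/def2-SVP, in electronic energy, lowers the barrier, counted from the reactant at its lowest located minimum, by 1.1 kcal/mol. On the other side, going from the gas phase to the SMD (solvation model based on density) continuum model of toluene at B3LYP-D3(BJ)/def2-SVP, in electronic energy, moves the barrier, counted from the reactant at its lowest located minimum, by 0.6 kcal/mol: the two values count as about the same.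

Now the height of the climb. In the calculation, level after level on the same structures (the saddle point and the minima on both sides, from B3LYP-D3(BJ)/def2-SVP), the barrier in enthalpy above the minimum at the reactant end of the path in the gas phase reads 19.7 kcal/mol at B3LYP-D3(BJ)/def2-SVP, 26.0 kcal/mol at M06-2X/6-311+G(d,p), 26.4 kcal/mol at M06-2X/6-31G(d), 27.2 kcal/mol at M06-2X/def2-TZVP and 28.5 kcal/mol at ωB97M-V/def2-TZVP. The blind forecast of 27.0 kcal/mol for the barrier in enthalpy above the minimum at the reactant end of the path at ωB97M-V/def2-TZVP//B3LYP-D3(BJ)/def2-SVP in the gas phase came out 1.5 kcal/mol too low, which counts as a hit.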